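What happens in `[CH:3]#[CH:5].C[C:6](=[CH2:2])[NH:4]N>>C[C:6]#[CH:2].N[NH:4][CH:3]=[CH2:5]`? The forecaster thought of a concerted group transfer across a triple bond.

Partner A is `[CH2:2]=[C:6](C)[NH:4]N`, which bears C2, N4, C6 and H2, and partner B is `[CH:3]#[CH:5]`, which bears C3 and C5. The drawn structures show what must change: H2-C5 and N4-C3 form, while C2-H2 and N4-C6 break. The double bond of partner A ends as a triple bond, and the triple bond of partner B ends as a double bond. C6 carries a methyl group, and N4 carries an amino group. The reacting atoms C2, C6, N4, C3, C5 and H2 form a ring of six atoms.

How high should the barrier of this step be? The forecaster reasoned that H2 was a vinylic hydrogen and tightly held. It reasoned that the bond from C6 to N4 was an ordinary single bond to an unactivated carbon. It argued that the hydrogen shift and the nitrogen shift must proceed together, and that a strong vinylic bond to hydrogen must break along the way. It concluded that these points would fix the barrier.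

What should the transition state look like? The forecaster assumed a nearly thermoneutral reaction. It reasoned that such a reaction would give a transition state roughly symmetric in bond making and bond breaking. It expected C2-H2 to be stretched past its normal length. It expected H2-C5 to be still forming. It expected both migrations to stand about halfway along, and it concluded that the position would be central.

What does the calculation say of the energies? Energies are given in electronic energy at ωB97M-V/def2-TZVP//B3LYP-D3(BJ)/def2-SVP in the gas phase, unless something else is named, and a barrier is counted from the separated molecules. Between the two sides of the equation stands a -1.8 kcal/mol reaction energy in electronic energy between the separate, relaxed molecules of the two sides at ωB97M-V/def2-TZVP//B3LYP-D3(BJ)/def2-SVP in the gas phase. The height of the step comes next. On the geometries optimised at B3LYP-D3(BJ)/def2-SVP, the saddle point's and those of the minima on both sides, the barrier in electronic energy above the separated molecules in the gas phase comes to 76.6 kcal/mol at B3LYP-D3(BJ)/def2-SVP, 86.0 kcal/mol at M06-2X/def2-TZVP and 85.7 kcal/mol at ωB97M-V/def2-TZVP. The blind forecast of 55.0 kcal/mol for the barrier in electronic energy above the separated molecules at ωB97M-V/def2-TZVP//B3LYP-D3(BJ)/def2-SVP in the gas phase lies 30.7 kcal/mol under the calculated value.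

How is the climb shared between the partners? The 98.8 kcal/mol of electronic energy to distort partner A, the 53.0 kcal/mol of electronic energy to distort partner B and the electronic interaction energy of -75.2 kcal/mol between them add up to the barrier of 76.6 kcal/mol in electronic energy above the separated molecules at B3LYP-D3(BJ)/def2-SVP in the gas phase.

Which pairing of orbitals lies closer? The gap from the HOMO of partner A to the LUMO of partner B at B3LYP-D3(BJ)/def2-SVP, 6.5 eV, is smaller than the gap from the HOMO of partner B to the LUMO of partner A at B3LYP-D3(BJ)/def2-SVP, 9.0 eV.

Which way does charge move? By bond order is meant the Wiberg bond order in the IAO basis, by charge the IAO charge, at B3LYP-D3(BJ)/def2-SVP. Partner A has given up 0.39 e of charge at the transition state, and partner B has taken up 0.39 e of charge at the transition state. Partner B shows -0.20 e on C5 at the reactant end of the path and then -0.53 e on C5 at the transition state.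

What moves as the system crosses the top? The crossing comes with a single imaginary frequency of 838i cm-1. Of the stretching of the four forming and breaking bonds in the imaginary mode, H2-C5 makes up 48%, and of the stretching of the four forming and breaking bonds in the imaginary mode, C2-H2 makes up 49%.

How long are the bonds to H2? For the bond that H2 leaves, the path has C2-H2 at 1.09 Å at the reactant end of the path and C2-H2 at 1.31 Å at the transition state. The forecast of 1.35 Å for C2-H2 is 0.04 Å longer than the calculated value and counts as a hit. For the bond that H2 enters, the path has H2-C5 at 1.09 Å at the product end of the path and H2-C5 at 1.50 Å at the transition state. The forecast of 1.45 Å for H2-C5 is 0.05 Å shorter than the calculated value and counts as a hit.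

And the bonds to N4? The old bond has N4-C6 at 1.38 Å at the reactant end of the path and N4-C6 at 2.28 Å at the transition state. The new bond has N4-C3 at 1.39 Å and N4-C3 at 1.38 Å at the product end of the path.

How far has each bond come? The two carbon-carbon bonds show a C6-C2 bond order of 2.33 at the transition state and a C5-C3 bond order of 1.61. N4-C3 has made 101% of its change in bond order, and N4-C6 has made 76% of its change in bond order. C2-H2 has made 45% of its change in bond order, and H2-C5 has made 33% of its change in bond order. The four forming and breaking bonds have made 64% of their change in bond order on average. The blind forecast that the transition state would be central does not hold: the saddle point is late.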